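Start with what is on the page. `C[C:2]#[N+:1][O-:4]` is a nitrile oxide: a methyl group sits on the carbon C2, C2 is joined to N1, and N1 carries the oxygen O4. The other partner, `CO[C:6]1=[CH:7]CCC1=O`, is a five-membered ring ketone with the double bond C6-C7 inside the ring. C6 carries a methoxy group and is bonded directly to the carbonyl carbon. C7 carries one hydrogen and is bonded to a ring methylene.

The nitrile oxide has two reacting ends, C2 and O4, and the alkene has two carbons, so the partners can meet in two orientations. In path 1 the new bonds are C2-C6 and O4-C7, as in `C[C:2]#[N+:1][O-:4].CO[C:6]1=[CH:7]CCC1=O>>CO[C@@:6]12C(=O)CC[C@@H:7]1[O:4][N:1]=[C:2]2C`. That joins the methyl-bearing carbon to the methoxy-bearing carbon and gives `CO[C@@:6]12C(=O)CC[C@@H:7]1[O:4][N:1]=[C:2]2C`. In path 2 the new bonds are C2-C7 and O4-C6, as in `C[C:2]#[N+:1][O-:4].CO[C:6]1=[CH:7]CCC1=O>>CO[C@@:6]12C(=O)CC[C@@H:7]1[C:2](C)=[N:1][O:4]2`. Here C6 ends up with two oxygens on it, the methoxy oxygen and O4, in `CO[C@:6]12[O:4][N:1]=[C:2](C)[C@H:7]1CCC2=O`. On either path two bonds form, the old alkene bond drops to a single bond, and the reacting atoms form a ring of five atoms at the transition state. Each product has a new five-membered ring fused onto the ketone ring, with C2 double-bonded to N1 and the methyl group still on C2.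

Which way round would a chemist bet from the drawing? The forecaster reasoned that the carbonyl group would make C7 the electron-poor position of the alkene. It reasoned that the methoxy group would make the same carbon the electron-rich end of an enol ether. The forecaster thought that O4 would seek the carbon best able to bear a partial positive charge, and that this would be C6. The forecaster argued that two oxygens on C6 would steady the forming bond already at the transition state. The forecaster judged that the small oxygen would sit better on the substituted C6, and that C2 would reach the less substituted C7 more easily. The forecaster expected that path 2 would have the clearly lower barrier, by a clear margin.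

The level is ωB97M-V/def2-TZVP//B3LYP-D3(BJ)/def2-SVP in the gas phase and the energies are given in electronic energy, unless something else is named; a barrier is counted from the separated molecules. The blind forecast that path 2 would have the lower barrier holds: the barrier in electronic energy above the separated molecules at ωB97M-V/def2-TZVP//B3LYP-D3(BJ)/def2-SVP in the gas phase on path 1, 13.8 kcal/mol, is higher than that on path 2, 12.4 kcal/mol. As for the margin, the blind forecast of 3.5 kcal/mol for the gap by which path 2 would lie below the other, both barriers taken in electronic energy above the separated molecules at ωB97M-V/def2-TZVP//B3LYP-D3(BJ)/def2-SVP in the gas phase, came out 2.1 kcal/mol too large.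

The structures at the two saddle points come next, one new bond at a time. Bond orders are Wiberg bond orders in the IAO basis, at B3LYP-D3(BJ)/def2-SVP. On path 1 the optimised structure has lengths of 2.16 Å for C2-C6 and 2.14 Å for O4-C7 at the transition state of path 1. In terms of bond order, C2-C6 stands at 32% of its change in bond order, and O4-C7 stands at 33% of its change in bond order.

Turning to path 2, the saddle point has lengths of 2.16 Å for C2-C7 and 2.56 Å for O4-C6 at the transition state of path 2. C2-C7 stands at 31% of its change in bond order, and O4-C6 stands at 13% of its change in bond order. Setting the two new bonds of this path side by side, at the transition state of path 2, O4-C6 is less advanced than C2-C7. Seen along the way from the partners to the products, the transition state is early in both paths.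

Now the two barriers side by side. Path 2 is favoured over path 1, of the paths computed, and the barrier in electronic energy above the separated molecules at ωB97M-V/def2-TZVP//B3LYP-D3(BJ)/def2-SVP in the gas phase of path 2 lies 1.4 kcal/mol below that of path 1.

A synthetic chemist also wants to know about the two ring products themselves. The reaction energy in electronic energy between the separate, relaxed molecules of the two sides at ωB97M-V/def2-TZVP//B3LYP-D3(BJ)/def2-SVP in the gas phase on path 1, -41.2 kcal/mol, is higher than that on path 2, -45.8 kcal/mol.

The method that produced the geometries gives its own pair of barriers. The barrier in electronic energy above the separated molecules at B3LYP-D3(BJ)/def2-SVP in the gas phase on path 2, 5.4 kcal/mol, is lower than that on path 1, 9.6 kcal/mol.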